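I read the structures as drawn. Here is the 3,5-difluorophenyl member: `C[C:4]1(C)[CH:3]=[C:2](c2cc(F)cc(F)c2)[CH:1]=[CH:5][S:7]1>>C[C:4](C)=[CH:3]/[C:2](c1cc(F)cc(F)c1)=[CH:1]\[CH:5]=[S:7]`. Each ring has six atoms, one of them sulfur. C4 carries two methyl groups and is bonded to S7. C2 carries the 3,5-difluorophenyl group. The other member is `CC(=O)N(C)[C:2]1=[CH:3][C:4](C)(C)[S:7][CH:5]=[CH:1]1`, with the acetyl(methyl)amino group on C2 and the rest of the ring unchanged. I fix the position of the change. C3 stands between C2 and C4, and C1 and C5 stand between C2 and S7. The group therefore sits on neither end of the bond that breaks.

Now the drawn change. S7-C4 breaks and the ring opens to a chain. C4-C3 rises to a double bond, C2-C1 rises to a double bond, and S7-C5 rises to a double bond. C3-C2 and C1-C5 drop to single bonds.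

What should the group on C2 do? The forecaster reasoned that the breaking bond would be polarized toward sulfur. It expected the two methyl groups to stabilize positive character on C4. It reasoned that this charge would be shared onto C2 through the neighbouring double bond. A lone-pair donor on C2 should then stabilize the transition state directly. An electron-poor aryl group should do little or work slightly against it. The forecaster judged that the acetyl group would mute the donation from nitrogen. The nitrogen should still remain a net donor. The forecaster concluded that the acetyl(methyl)amino member would have the lower barrier by a moderate margin.

Energies are given in electronic energy at ωB97M-V/def2-TZVP//B3LYP-D3(BJ)/def2-SVP in the gas phase, unless something else is named, and a barrier is counted from the reactant at its lowest located minimum. The blind forecast that the acetyl(methyl)amino member would have the lower barrier holds: the barrier in electronic energy above the reactant at its lowest located minimum at ωB97M-V/def2-TZVP//B3LYP-D3(BJ)/def2-SVP in the gas phase for the 3,5-difluorophenyl member, 30.2 kcal/mol, is higher than that for the acetyl(methyl)amino member, 28.2 kcal/mol. As for the size of the gap, the blind forecast of 2.5 kcal/mol for the gap by which the acetyl(methyl)amino member would lie below the other, both barriers taken in electronic energy above the reactant at its lowest located minimum at ωB97M-V/def2-TZVP//B3LYP-D3(BJ)/def2-SVP in the gas phase, came out 0.5 kcal/mol too large, which counts as a hit. With the group on C2 swapped, the barrier in electronic energy above the reactant at its lowest located minimum at ωB97M-V/def2-TZVP//B3LYP-D3(BJ)/def2-SVP in the gas phase of the acetyl(methyl)amino member lies 2.0 kcal/mol below that of the 3,5-difluorophenyl member.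

Now I take each transition state. The group sits on C2, and the bond to ask about is S7-C4. The bond orders are of Wiberg's kind, in the IAO basis, at B3LYP-D3(BJ)/def2-SVP. The share of its change in bond order that S7-C4 has made at the transition state of the 3,5-difluorophenyl member, 73%, and that at the transition state of the acetyl(methyl)amino member, 71%, are about the same. I place both saddle points on the path: the transition state is late in both members.

Then I ask where the step ends. The reaction energy in electronic energy between the reactant and the product, each at its lowest located minimum at ωB97M-V/def2-TZVP//B3LYP-D3(BJ)/def2-SVP in the gas phase for the 3,5-difluorophenyl member, 18.0 kcal/mol, is lower than that for the acetyl(methyl)amino member, 20.2 kcal/mol.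

I go back to the barriers once again. The barrier in electronic energy above the reactant at its lowest located minimum at B3LYP-D3(BJ)/def2-SVP in the gas phase for the 3,5-difluorophenyl member, 21.6 kcal/mol, is higher than that for the acetyl(methyl)amino member, 19.6 kcal/mol.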